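`Br[C:2]#[N+:5][O-:9].C/[CH:7]=[N:1]/c1ccc(Cl)cc1>>C[C@H:7]1[O:9][N:5]=[C:2](Br)[N:1]1c1ccc(Cl)cc1`

`C=C[C:2]#[N+:5][O-:9].C/[CH:7]=[N:1]/c1ccc(Cl)cc1>>C=C[C:2]1=[N:5][O:9][C@H:7](C)[N:1]1c1ccc(Cl)cc1`

As drawn, from left to right, either reaction is a 1,3-dipolar cycloaddition of a nitrile oxide to an imine.

The imine stays the same in both reactions: C7 carries a methyl group and a hydrogen and is double-bonded to N1, and N1 carries a benzene ring with a chlorine atom on the carbon opposite the nitrogen. The three-atom chain of the nitrile oxide stays the same too: C2 is triple-bonded to N5, and N5 is singly bonded to O9, with a positive charge drawn on N5 and a negative charge on O9.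

The one group that is changed sits on C2. In the bromo member C2 carries a bromine atom; in the vinyl member it carries a vinyl group, attached through the vinyl group's inner carbon. This position is directly on a reacting atom.

In both members two new bonds form, C2-N1 and O9-C7. C2-N5 drops to a double bond, and N1-C7 drops to a single bond. Neither of these two breaks, and each pair of atoms stays linked.

Each product is a neutral five-membered ring that runs C2, N5, O9, C7, N1 and back to C2. C7 keeps its methyl group and hydrogen, and N1 keeps its chlorinated benzene ring. The bromo member's product has bromine on C2, and the vinyl member's product has the vinyl group there.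

Either member's barrier starts from the separated molecules; the kind of energy and the medium stay the same throughout: electronic energy, in the gas phase; at 1.0 kcal/mol or less a gap counts as too close to call; the energies at both levels rest on the geometries optimised at B3LYP-D3(BJ)/def2-SVP.

The barriers at B3LYP-D3(BJ)/def2-SVP are 3.1 kcal/mol for the bromo member and 3.9 kcal/mol for the vinyl member, a gap of 0.8 kcal/mol: too close to call.

At B3LYP-D3(BJ)/def2-TZVP the calculation gives 5.6 kcal/mol for the bromo member and 7.5 kcal/mol for the vinyl member, a gap of 1.9 kcal/mol with the bromo member as the lower.

With the change of level the bromo member's barrier moves by +2.5 kcal/mol and the vinyl member's by +3.6 kcal/mol: the gap (the vinyl member's barrier less the bromo member's) goes from +0.8 kcal/mol to +1.9 kcal/mol and so moves by 1.1 kcal/mol.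

Across 70 counted pairs of 61 reactions in this class, a single barrier moves by a median of 3.1 kcal/mol, the gap of a pair by a median of 0.6 kcal/mol, signs left aside; eight of ten gaps keep within 1.1 kcal/mol; where the gap is called at B3LYP-D3(BJ)/def2-SVP, in 59 pairs, the order holds at B3LYP-D3(BJ)/def2-TZVP in 51, turns in none and is too close to call in 8; this pair is among those counted.

If a further pair of this class is in question, take the gap at B3LYP-D3(BJ)/def2-SVP as the estimate of the gap at B3LYP-D3(BJ)/def2-TZVP, usually to within 1.1 kcal/mol; the barriers themselves move at least twice as far: 3.1 kcal/mol in the median against 0.6 kcal/mol; how true either level is lies outside these numbers.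

Worked on this pair: a move of 1.1 kcal/mol, within the 1.1 kcal/mol that eight of ten keep; at B3LYP-D3(BJ)/def2-SVP the two are too close to call; at B3LYP-D3(BJ)/def2-TZVP the bromo member has the lower barrier.

How often such an estimate holds was counted on some computed cases of the class; for further cases it may hold less often.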